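`Clc1ccccc1[N:1]=[N+:5]=[N-:9].C[C:2]1=[CH:7]C1`

Let us draw the ring on the board before anything else. The reacting atoms form a ring of five at the transition state: N1, N5 and N9 from the azide, C2 and C7 from the cyclopropene. The azide is `Clc1ccccc1[N:1]=[N+:5]=[N-:9]`, where N1 carries the chlorophenyl group, N5 is the central nitrogen with the formal positive charge, and N9 is the terminal nitrogen with the formal negative charge. The alkene partner is `C[C:2]1=[CH:7]C1`, a three-membered carbon ring whose double bond joins C2, which bears the methyl group, and C7, which bears a hydrogen. The product we are heading for is `C[C@@:2]12C[C@@H:7]1[N:1](c1ccccc1Cl)[N:5]=[N:9]2`, in which the three-membered ring is kept and shares its C7-C2 edge with a new ring holding all three nitrogens.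

Reading the drawings, two bonds form: N1-C7 is a new bond and N9-C2 is a new bond. C7-C2 drops to a single bond, and N1-N5 drops to a single bond as well. That leaves us with questions for the board. Where along the path does the transition state lie? How far has each new bond come at a given point? How high is the climb? Does the path have one stage, or does something sit in between?

We need conventions before we walk. For all that comes next, the level is B3LYP-D3(BJ)/def2-SVP in the gas phase and the energies are given in electronic energy, unless something else is named; a barrier is counted from the complex of the two partners. And whenever we speak of how much of a bond is there, bond orders are Wiberg bond orders in the IAO basis.

Now we walk from the reactant end. Let us stop on the way up and look at the two gaps between nitrogen and carbon, one at each end of the azide: 24% into the stretch of the path in which the bonds change, the electronic energy at B3LYP-D3(BJ)/def2-SVP in the gas phase stands at 15.8 kcal/mol above the complex of the two partners; N1-C7 is 2.32 Å long (bond order 0.17), N9-C2 is 2.33 Å long (0.18).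

What we want next is the top itself. On its place, the transition state comes at 33% of the stretch of the path in which the bonds change. In terms of the bonds, judged by how far the bond changes have come, the transition state is early. For the height, the path's own level gives a barrier of 16.5 kcal/mol in electronic energy above the complex of the two partners at B3LYP-D3(BJ)/def2-SVP in the gas phase. A single-point energy on the same geometry gives a barrier of 19.3 kcal/mol in electronic energy above the complex of the two partners at ωB97M-V/def2-TZVP//B3LYP-D3(BJ)/def2-SVP in the gas phase.

Beyond the top, let us keep our eyes on the same two contacts and ask where each passes the midpoint of its change. For the bond at the aryl-bearing nitrogen, N1-C7 reaches half of its change at 55% of the stretch of the path in which the bonds change. For the bond at the methyl-bearing carbon, N9-C2 reaches half of its change at 51% of that stretch.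

Is there any resting place between the two closures? As to the shape of the whole journey, the path runs in one stage.

One more stop, on the product side of the top, with both contacts again in view: 51% into the stretch of the path in which the bonds change, the electronic energy at B3LYP-D3(BJ)/def2-SVP in the gas phase stands at 12.6 kcal/mol above the complex of the two partners; N1-C7 is 2.07 Å long (bond order 0.45), N9-C2 is 1.98 Å long (0.52).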